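`CCC(=O)/[C:3]([CH3:8])=[CH:7]/[C:9](C)=[N:2]/C`

The ketone group sits on C3, which also carries the methyl carbon C8 and a double bond to C7. C7 is joined to C9, which bears a methyl group and a double bond to N2, and N2 carries a second methyl group. The reaction as drawn is `CCC(=O)/[C:3]([CH3:8])=[CH:7]/[C:9](C)=[N:2]/C>>CCC(=O)[C:3](=[CH2:8])/[CH:7]=[C:9](/C)[NH:2]C`. H8 moves from C8 to N2: H8-N2 forms and H8-C8 breaks. In the same step C8-C3 rises to a double bond, C3-C7 drops to a single bond, C7-C9 rises to a double bond and C9-N2 drops to a single bond. As drawn, from left to right, this step is a [1,5] sigmatropic shift of hydrogen from a methyl group, cis to the imine carbon and facing the lone pair of nitrogen, to the nitrogen of a 1-azadiene, giving a dienamine.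

The forecaster reasoned that the ketone on C3 would stabilize both ends of the step about equally. It thought the nitrogen lone pair of the enamine would partly offset the usual preference of imine over enamine. The step was expected to be close to thermoneutral, and that should make the transition state central. The forecaster reasoned that the strong, unpolarized carbon-hydrogen bond would be costly to break. It expected only limited help from the nitrogen lone pair, and it inferred its barrier from these two points. The forecaster assumed that H8 could not leave C8 until it had begun to bond to N2. The two bonds should therefore change together, and the path should run in one smooth stage through one transition state.

The setting, unless another is named: electronic energy, B3LYP-D3(BJ)/def2-SVP, the gas phase, with a barrier measured from the minimum at the reactant end of the path. By bond order is meant the Wiberg bond order in the IAO basis. Along the path the atom to follow is H8, with its distances to C8 and N2. 4% into the stretch of the path in which the bonds change, the electronic energy at B3LYP-D3(BJ)/def2-SVP in the gas phase stands at 9.4 kcal/mol above the minimum at the reactant end of the path; H8-N2 is 1.92 Å long (bond order 0.05), H8-C8 is 1.10 Å long (0.88).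

Where does the transition state lie? The transition state lies at 45% of the stretch of the path in which the bonds change. The blind forecast that the transition state would be central holds: early or late is judged here by the bond orders: on average the two forming and breaking bonds have come 51% of their way at the transition state (early under 40%, late over 60%), which makes it central; the place on the way, in per cent of the stretch, is a second measure.

How high is it? In the calculation the climb comes out as a barrier of 28.1 kcal/mol in electronic energy above the minimum at the reactant end of the path at ωB97M-V/def2-TZVP//B3LYP-D3(BJ)/def2-SVP in the gas phase. Beside it stands a barrier of 23.9 kcal/mol in electronic energy above the minimum at the reactant end of the path at B3LYP-D3(BJ)/def2-SVP in the gas phase. The blind forecast of 34.0 kcal/mol for the barrier in electronic energy above the minimum at the reactant end of the path at B3LYP-D3(BJ)/def2-SVP in the gas phase lies 10.1 kcal/mol over the calculated value.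

Do H8-N2 and H8-C8 change together or one after the other? The blind forecast that the two bonds would change together along the path is left without a verdict here. As for the shape of the path, the forecast that the path would run in one stage holds: the path has a single stage.

Beyond the transition state the atoms to follow are again H8, C8 and N2. 97% into the stretch of the path in which the bonds change, the electronic energy at B3LYP-D3(BJ)/def2-SVP in the gas phase stands at 8.0 kcal/mol above the minimum at the reactant end of the path; H8-N2 is 1.02 Å long (bond order 0.83), H8-C8 is 1.90 Å long (0.06). From the point at 97% of that stretch the energy has 5.8 kcal/mol yet to fall to the minimum at the product end of the path. The calculation gives a reaction energy of 2.2 kcal/mol in electronic energy between the minima at the two ends of the path at B3LYP-D3(BJ)/def2-SVP in the gas phase.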